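What the forecaster had in hand were the drawn structures, the list of bonds that change, and the level and medium of the calculation; it had no energy, no length and no bond order. The case is the following: partner A is `N#C[C:8]#[N+:3][O-:7]`, which bears N3, O7 and C8, and partner B is `O=C1[CH:5]=[CH:2]C(=O)C(Br)=C1`, which bears C2 and C5. As drawn, partner A is a short chain in which a cyano group is attached to C8, C8 is triply bonded to the positively charged N3, and N3 carries the negatively charged O7. Partner B is a six-membered ring with two carbonyl groups, a bromine on one of its two ring double bonds, and C2 and C5 as the hydrogen-bearing carbons of the other. In the product `N#C[C:8]1=[N:3][O:7][C@H:2]2C(=O)C(Br)=CC(=O)[C@@H:5]12` a new five-membered ring is fused to the six-membered one. C8-C5 forms and O7-C2 forms. C8-N3 drops to a double bond, and C5-C2 drops to a single bond.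

The forecaster reasoned that the cyano group would leave the dipole short of electrons. It reasoned that the two carbonyl groups would do the same to the double bond of the ring. Such a pairing should be mismatched, so a very low barrier was not expected. Against this, the forecaster argued that the ring double bond should be reactive, and it thought that the dipole would need only a small distortion. Between these considerations a middling barrier was expected. For the geometry, the forecaster pictured the carbon-carbon contact as the tighter of the two, and it assumed that the carbon-oxygen contact would remain the longer one. The forecaster reasoned that the conversion of multiple bonds into two new single bonds and a ring should release much energy, so the saddle point was expected to lie close to the reactants.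

The geometry comes before the energies. The optimised saddle point, in which the reacting atoms form a ring of five, has C8-C5 measuring 2.17 Å at the transition state. The forecast of 2.15 Å for C8-C5 is 0.02 Å shorter than the calculated value and counts as a hit. The other contact of that ring appears with O7-C2 measuring 2.31 Å. On this second distance, the forecast of 2.40 Å for O7-C2 is 0.09 Å longer than the calculated value and counts as a hit. For reference, the finished ring shows C8-C5 measuring 1.52 Å at the product end of the path and O7-C2 measuring 1.47 Å. The structure carries a single imaginary frequency of 401i cm-1, and the path runs in one stage.

The height of the saddle point needs a convention: energies are given in electronic energy at ωB97X-D/def2-TZVP//B3LYP-D3(BJ)/def2-SVP in the gas phase, unless something else is named, and a barrier is counted from the separated molecules. The cycloaddition is then found to have a barrier of 15.8 kcal/mol in electronic energy above the separated molecules at ωB97X-D/def2-TZVP//B3LYP-D3(BJ)/def2-SVP in the gas phase. The blind forecast of 12.0 kcal/mol for the barrier in electronic energy above the separated molecules at ωB97X-D/def2-TZVP//B3LYP-D3(BJ)/def2-SVP in the gas phase lies 3.8 kcal/mol under the calculated value. The calculation also returns a reaction energy in electronic energy between the separate, relaxed molecules of the two sides at ωB97X-D/def2-TZVP//B3LYP-D3(BJ)/def2-SVP in the gas phase that comes to -34.9 kcal/mol.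

What remains is how far the electronic reorganisation has come at the saddle point. A definition is required here: the bond orders are of Wiberg's kind, in the IAO basis and the charges are IAO charges, at B3LYP-D3(BJ)/def2-SVP. For the two new bonds, C8-C5 has covered 32% of the way to its product bond order at the transition state, and O7-C2 has covered 24% of the way to its product bond order. The bonds already present in the partners stand at a C8-N3 bond order of 1.97, a C5-C2 bond order of 1.53 and an N3-O7 bond order of 1.48. In the calculation, on average the two forming bonds stand at 28% of their change in bond order. As to the position of the saddle point along the path, the blind forecast that the transition state would be early holds: the transition state is early.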